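In `C1CC([C@@H:4]([F:6])[CH2:7][SiH3:5])C1`, a fluorine, F6, sits on C4, which also carries one hydrogen and a cyclobutyl group and is drawn as a stereocentre. Next to it stands C7, a methylene carbon that bears the silyl group at Si5, with three hydrogens on that silicon. The product side holds two separate molecules, fluorosilane `[F:6][SiH3:5]` and vinylcyclobutane `C1CC([CH:4]=[CH2:7])C1`. As drawn, from left to right, this step is a four-centre beta-elimination of a 2-substituted ethylsilane. Between the labelled atoms, Si5-F6 is the one new bond on the product side, and two bonds are gone: Si5-C7 and C4-F6. F6 passes from C4 to Si5. In the fluorosilane, Si5 carries F6 and the three hydrogens. C4-C7, a single bond in the reactant, rises to a double bond in the alkene. The stereocentre at C4 is gone in the alkene. All energies are electronic energies in the gas phase; one set of geometries, optimised at B3LYP-D3(BJ)/def2-SVP, serves both levels; each reaction energy is taken between the separate, relaxed molecules of the two sides. This step's reaction energy is -9.1 kcal/mol at B3LYP/def2-SVP and -4.5 kcal/mol at B3LYP-D3(BJ)/def2-SVP: a shift of +4.6 kcal/mol. For this class (158 counted steps), the shift has a median of +5.8 kcal/mol, eight of ten from +4.3 kcal/mol to +7.7 kcal/mol; this step, one of those counted, lies inside that span. Given a further step of the class, the class's rule gives its reaction energy at B3LYP-D3(BJ)/def2-SVP as the one at B3LYP/def2-SVP plus 5.8 kcal/mol, with a margin of 1.9 kcal/mol, as far as that span reaches from the median; the margin is on the shift between the two levels alone, not on how accurate either level is. For this step the rule yields -9.1 kcal/mol plus 5.8 kcal/mol, that is -3.3 kcal/mol; the calculation at B3LYP-D3(BJ)/def2-SVP has -4.5 kcal/mol, 1.2 kcal/mol away, inside the margin.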